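The chloro member as drawn: `O=c1o[cH:3][cH:5][cH:4][c:2]1Cl.CS[C:9]#[CH:8]>>CS[C:9]1=[CH:8][C@@H:3]2OC(=O)[C@@:2]1(Cl)[CH:4]=[CH:5]2`. The trifluoromethyl member as drawn: `O=c1o[cH:3][cH:5][cH:4][c:2]1C(F)(F)F.CS[C:9]#[CH:8]>>CS[C:9]1=[CH:8][C@H:3]2OC(=O)[C@:2]1(C(F)(F)F)[CH:4]=[CH:5]2`. As drawn, from left to right, either reaction is a Diels-Alder reaction of a 2-pyrone with an alkyne.

One thing changes between the two structures: the chloro member has a chlorine atom on C2 of the pyrone, and the trifluoromethyl member has a trifluoromethyl group on that same atom. The pyrone is a six-membered lactone ring, which runs from the carbonyl carbon to the ring oxygen, then through C3, C5, C4 and C2, and back to the carbonyl carbon. C2 is bonded to the carbonyl carbon and C3 to the ring oxygen. The diene runs C2, C4, C5, C3, with C2-C4 and C5-C3 drawn as its double bonds. The partner in both reactions is a terminal alkyne with a methylthio group on C9 and a hydrogen atom on C8.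

Two bonds form: C2-C9 and C3-C8. The sulfur-bearing alkyne carbon therefore ends up on C2, and the changed group stands on an atom that gains a bond. No bond is drawn as breaking. C2-C4 and C5-C3 drop to single bonds, C4-C5 rises to a double bond, and C9-C8 drops to a double bond. Each product is a bicyclic lactone with C2 and C3 as bridgeheads, linked by three two-atom bridges: the carbonyl carbon with the ring oxygen, C4 with C5, and C9 with C8.

At 1.0 kcal/mol or less a gap counts as too close to call; both levels are asked on one set of geometries, optimised at B3LYP-D3(BJ)/def2-SVP; a barrier means, for both members, the height above the separated molecules; the kind of energy and the medium stay the same throughout: electronic energy, in the gas phase. At B3LYP-D3(BJ)/def2-SVP, the chloro member has a barrier of 13.3 kcal/mol and the trifluoromethyl member one of 14.7 kcal/mol; the gap is 1.4 kcal/mol, and the lower barrier is the chloro member's. At ωB97M-V/def2-TZVP the barrier is 21.0 kcal/mol for the chloro member and 23.2 kcal/mol for the trifluoromethyl member; between the two lies a gap of 2.2 kcal/mol, the chloro member being the lower. The change from B3LYP-D3(BJ)/def2-SVP to ωB97M-V/def2-TZVP moves the chloro member's barrier by +7.7 kcal/mol and the trifluoromethyl member's by +8.5 kcal/mol; the gap, the trifluoromethyl member's barrier less the chloro member's, goes from +1.4 kcal/mol to +2.2 kcal/mol: a move of 0.8 kcal/mol. Among 533 counted pairs that 315 reactions of the class form, the sizes of the moves have these medians: 4.6 kcal/mol for a barrier, 0.6 kcal/mol for a gap; for eight of ten gaps the move is 1.4 kcal/mol or less; where the gap is called at B3LYP-D3(BJ)/def2-SVP, in 344 pairs, the order holds at ωB97M-V/def2-TZVP in 251, turns in 14 and is too close to call in 79; the count holds this pair too. When a further pair of the class is taken up, the gap at ωB97M-V/def2-TZVP is usually found within 1.4 kcal/mol of the gap at B3LYP-D3(BJ)/def2-SVP; a barrier by itself moves by 4.6 kcal/mol in the median, at least twice as far as a gap (0.6 kcal/mol); the 1.4 kcal/mol comes from the spread of the gaps' moves and holds nothing of the error of either level. For this pair the gap's move is 0.8 kcal/mol: within the 1.4 kcal/mol of eight in ten; the pair's order holds: the chloro member has the lower barrier at B3LYP-D3(BJ)/def2-SVP and at ωB97M-V/def2-TZVP.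

How often such an estimate holds was counted on some computed cases of the class; for further cases it may hold less often.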